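Take the ring of atoms in which the bonds change, and read it off the reaction as drawn: `Fc1ccc([C@H:1]([CH:8]=[CH2:6])[O:3][C:9](C(F)(F)F)=[NH:5])cc1>>Fc1ccc(/[CH:1]=[CH:8]/[CH2:6][NH:5][C:9](C(F)(F)F)=[O:3])cc1`. Six atoms make up that ring at the saddle point, C1, C8, C6, N5, C9 and O3, and the ring is a chair there. As drawn, from left to right, this step is a [3,3]-sigmatropic rearrangement of an allylic imidate to an amide (the Overman type).

What do you have on the left? In the reactant, `[CH2:6]=[CH:8][C@H:1]([O:3][C:9](=[NH:5])C(F)(F)F)c1ccc(F)cc1`, those six atoms lie in an open chain. N5 is double-bonded to C9, C9 is joined to O3, O3 is joined to C1, C1 is joined to C8, and C8 is double-bonded to C6. Note that N5 and C6 stand at the two ends of this chain, with no bond between them.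

And on the right? In the product, `[O:3]=[C:9]([NH:5][CH2:6]/[CH:8]=[CH:1]/c1ccc(F)cc1)C(F)(F)F`, the chain runs from C1 through C8, C6, N5 and C9 to O3. C1 and C8 now share a double bond, N5 is singly bonded to both C6 and C9, and O3 is double-bonded to C9, which makes this an amide.

Which bonds change, then? Read them around the chain. N5-C6 forms, and O3-C1 breaks. So one bond forms and one breaks, and the ends of the chain have changed places. The other four bonds of the chain change their order: C9-O3 rises to a double bond, C1-C8 rises to a double bond, N5-C9 drops to a single bond, and C8-C6 drops to a single bond.

What does this step carry at the reacting atoms? C1 bears a hydrogen and a para-fluorophenyl group. It is a stereocentre in the reactant as drawn, and in the product it is one end of a trans double bond, still with that group and its hydrogen. C9 bears a trifluoromethyl group on both sides of the arrow. N5 carries one hydrogen on both sides. C8 has one hydrogen, and C6 is a methylene end with two, again on both sides.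

How far a bond has come means the share that it has made of its change in Wiberg bond order between the path's two ends; energies are electronic, at B3LYP-D3(BJ)/def2-SVP, in the gas phase, counted from the minimum at the reactant end of the path. The step has a barrier of 26.6 kcal/mol and a reaction energy of -22.9 kcal/mol. At the saddle point N5-C6 measures 2.39 Å (bond order 0.21) and O3-C1 measures 2.06 Å (bond order 0.31). The 90 steps of its class, computed alike, have a median of 45% for how far the two forming and breaking bonds have come at the saddle point, and eight of ten lie between 43% and 48%; here it is 43% on the mean: this step lies at the lower edge of that span, within a point of its end. Halved at the median of their reaction energies, -19.1 kcal/mol, these steps show a median of 45% at the saddle points of the more downhill half and of 46% in the other half: within a point of each other: in this class the two halves do not part; this step is of the more downhill half. Beside two other classes computed alike, from the most downhill on, each with its median reaction energy and the median of how far the bonds have come at its saddle points: a 1,3-dipolar cycloaddition of an azomethine ylide to an alkyne, 123 steps: -67.2 kcal/mol, 21%; this step's class, 90 steps: -19.1 kcal/mol, 45%; a Chugaev elimination, 42 steps: +2.6 kcal/mol, 45%. Over the steps of this step's class the bond in N5-C6's place is the further along at the saddle point in 0 of every 100, the one in O3-C1's place in 92; in 8 the two are level or no call can be made; in this step O3-C1 is the further along. Within 3 points of the median of this step's class: there lie eight of ten or more of its steps, and so much a next step of the class has to allow for.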